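`c1ccc(SC[C:8](CSc2ccccc2)=[O:5])cc1.[FeH2:4]<-1<-2(<-[C-]#[O+])<-[P](CC[NH:6]2CC[P:1]1(C)C)(C)C`

Both sides of this step keep the same frame: the iron Fe4 keeps H4a, the pincer keeps its ethylene links between N6 and the phosphorus atoms, and each carbon beside C8 keeps its phenylthio group. Here is the step, a ketone meeting an iron hydride: `c1ccc(SC[C:8](CSc2ccccc2)=[O:5])cc1.[FeH2:4]<-1<-2(<-[C-]#[O+])<-[P](CC[NH:6]2CC[P:1]1(C)C)(C)C>>[FeH+:4]<-1<-2(<-[P](C)(CC[NH:6]2CC[P:1]1(C)C)C)<-[C-]#[O+].c1ccc(SC[CH:8](CSc2ccccc2)[O-:5])cc1`. The step is the shift of a hydride from a pincer complex of iron to a carbonyl group, as far as the ion pair. On the metal, H4b and H4a sit as hydrides. In the starting complex Fe4 bears carbon monoxide and an amine pincer with two dimethylphosphino arms. Both energies and geometries were obtained with the neural network potential OrbMol v2. C8 is the ketone carbon and carries O5, and N6 is the pincer amine and carries H6. In the drawing C8-H4b forms, and Fe4-H4b breaks. In the end drawing, O5 bears the negative charge and Fe4 the positive one.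

The drawing leaves a few things open. Do the ketone and the iron complex float apart at the start? How far along is H4b at the top of the path? Does H6 take part? Does H4b lose all contact with Fe4 at the end? And how tall is the barrier?

Now the shape, point by point. At the start the two drawn molecules form one complex. For the saddle itself, read the travelling hydrogen first. C8-H4b is 1.65 Å at the saddle point, while at the transition state Fe4-H4b is 1.67 Å. Then come its neighbours. O5···H6 is 1.78 Å in the transition structure, and N6-H6 is 1.03 Å in the transition structure. O5-C8 stands at 1.24 Å at the saddle point, and Fe4-H4a is 1.54 Å at the saddle point. Then the pincer atoms on the iron. Fe4-N6 comes to 2.07 Å at the saddle, and Fe4-P1 stands at 2.20 Å at the saddle point. Now the last point. At the end H4b still bridges to Fe4, though the drawing shows no bond. H6 stays on N6, and at the end it holds O5 in an ion pair, and its own move was not followed. Bond lengths at the start and the end are left out, as too few were checked.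

The energies come last, with a few notes first. The complex was taken as a singlet throughout. OrbMol v2 was fitted to ωB97M-V/def2-TZVPD, and a small network trained at this level on similar steps corrected its electronic energies. Zero-point energy is missing from the electronic energies, and a hydrogen moves in this step. Numbers mean gas-phase electronic energy, measured from the starting form. The path crosses a saddle point 4.1 kcal/mol above the start. The barrier counts from a single arrangement and conformer of the partners, and a lower one may exist. The end lies at -0.6 kcal/mol against the start, which counts as level.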